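`O=[C:5]1[CH:3]=[C:8](Cl)[C@H:9]1Cl`

Start with the drawing. The reactant is a four-membered ring with a ketone oxygen on it. C5 carries that oxygen, and C9 next to it bears a chlorine and a hydrogen. C8 carries the second chlorine and is double-bonded to C3, which has a hydrogen.

The step as drawn: `O=[C:5]1[CH:3]=[C:8](Cl)[C@H:9]1Cl>>O=[C:5]=[CH:3]/[C:8](Cl)=[CH:9]/Cl`. C5-C9 breaks, C5-C3 rises to a double bond, C8-C9 rises to a double bond, and C3-C8 drops to a single bond. The step drawn here, read from left to right, is an electrocyclic ring opening of a cyclobutenone to a vinylketene.

From the structures one would expect the opening of the small ring to roughly pay for making the ketene. The forecaster reasoned that the vinylketene would end up slightly above the closed ring in electronic energy. The forecaster argued that the breaking bond would need considerable stretching to let the new conjugation compensate. It expected the outward-turning chlorine on C9 to cost a little at the transition state, a mistaken premise, since a lone-pair donor such as chlorine normally lowers the barrier when it turns outward.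

For the energies, the level is ωB97M-V/def2-TZVP//B3LYP-D3(BJ)/def2-SVP in the gas phase and the energies are given in electronic energy, unless something else is named; a barrier is counted from the reactant at its lowest located minimum. The calculation gives a barrier in electronic energy above the reactant at its lowest located minimum at ωB97M-V/def2-TZVP//B3LYP-D3(BJ)/def2-SVP in the gas phase that comes to 24.5 kcal/mol. For the height of the saddle point, the blind forecast of 28.0 kcal/mol for the barrier in electronic energy above the reactant at its lowest located minimum at ωB97M-V/def2-TZVP//B3LYP-D3(BJ)/def2-SVP in the gas phase lies 3.5 kcal/mol over the calculated value.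

Now the kinds of energy, one at a time. Zero-point energy comes next, giving a barrier in electronic energy with zero-point energy above the reactant at its lowest located minimum at ωB97M-V/def2-TZVP//B3LYP-D3(BJ)/def2-SVP in the gas phase that comes to 22.8 kcal/mol. The enthalpy of activation is the heat content of the saddle point minus that of the reactant, with vibrational and thermal terms included. Enthalpy brings a barrier in enthalpy above the reactant at its lowest located minimum at ωB97M-V/def2-TZVP//B3LYP-D3(BJ)/def2-SVP in the gas phase that comes to 22.8 kcal/mol. For comparison, going from electronic energy to enthalpy at B3LYP-D3(BJ)/def2-SVP in the gas phase lowers the barrier, counted from the reactant at its lowest located minimum, by 1.6 kcal/mol. Moving to free energy brings a barrier in free energy (harmonic, 1 atm) above the reactant at its lowest located minimum at ωB97M-V/def2-TZVP//B3LYP-D3(BJ)/def2-SVP in the gas phase that comes to 22.8 kcal/mol. Swapping the treatment of the low modes gives a barrier in free energy (low modes after Grimme, 1 atm) above the reactant at its lowest located minimum at ωB97M-V/def2-TZVP//B3LYP-D3(BJ)/def2-SVP in the gas phase that comes to 22.8 kcal/mol. Changing the standard state gives a barrier in free energy (harmonic, 1 M) above the reactant at its lowest located minimum at ωB97M-V/def2-TZVP//B3LYP-D3(BJ)/def2-SVP in the gas phase that comes to 22.8 kcal/mol. Making both changes gives a barrier in free energy (low modes after Grimme, 1 M) above the reactant at its lowest located minimum at ωB97M-V/def2-TZVP//B3LYP-D3(BJ)/def2-SVP in the gas phase that comes to 22.8 kcal/mol.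

How far does the barrier move with the method? On the geometries optimised at B3LYP-D3(BJ)/def2-SVP, the saddle point's and those of the minima on both sides, the barrier in electronic energy above the reactant at its lowest located minimum in the gas phase comes to 20.9 kcal/mol at B3LYP-D3(BJ)/def2-SVP, 21.4 kcal/mol at B3LYP-D3(BJ)/6-31G(d), 25.0 kcal/mol at M06-2X/6-31G(d) and 24.5 kcal/mol at ωB97M-V/def2-TZVP. Taking the shifts one at a time, in electronic energy in the gas phase, the change from B3LYP-D3(BJ)/def2-SVP to B3LYP-D3(BJ)/6-31G(d)//B3LYP-D3(BJ)/def2-SVP moves the barrier, counted from the reactant at its lowest located minimum, by 0.5 kcal/mol, which counts as about the same. The second shift is a separate entry: in electronic energy in the gas phase, the change from B3LYP-D3(BJ)/def2-SVP to M06-2X/6-31G(d)//B3LYP-D3(BJ)/def2-SVP raises the barrier, counted from the reactant at its lowest located minimum, by 4.1 kcal/mol.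

Adding a continuum solvent is the last variation, and going from the gas phase to a conductor-like polarizable continuum model of acetonitrile at B3LYP-D3(BJ)/def2-SVP, in electronic energy, raises the barrier, counted from the reactant at its lowest located minimum, by 1.6 kcal/mol. Going from the gas phase to the SMD (solvation model based on density) continuum model of acetonitrile at B3LYP-D3(BJ)/def2-SVP, in electronic energy, raises the barrier, counted from the reactant at its lowest located minimum, by 2.1 kcal/mol. Switching the solvent, going from the gas phase to a conductor-like polarizable continuum model of toluene at B3LYP-D3(BJ)/def2-SVP, in electronic energy, moves the barrier, counted from the reactant at its lowest located minimum, by 0.9 kcal/mol, which counts as about the same. With the other model for that solvent, going from the gas phase to the SMD (solvation model based on density) continuum model of toluene at B3LYP-D3(BJ)/def2-SVP, in electronic energy, raises the barrier, counted from the reactant at its lowest located minimum, by 1.5 kcal/mol.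

That leaves where the step leads. The path ends with a reaction energy of 0.2 kcal/mol in electronic energy between the minima at the two ends of the path at ωB97M-V/def2-TZVP//B3LYP-D3(BJ)/def2-SVP in the gas phase. The geometry's own level has a reaction energy of -1.7 kcal/mol in electronic energy between the minima at the two ends of the path at B3LYP-D3(BJ)/def2-SVP in the gas phase. The separated molecules show a reaction energy of -1.1 kcal/mol in electronic energy between the separate, relaxed molecules of the two sides at ωB97M-V/def2-TZVP//B3LYP-D3(BJ)/def2-SVP in the gas phase. The blind forecast of 4.0 kcal/mol for the reaction energy in electronic energy between the separate, relaxed molecules of the two sides at ωB97M-V/def2-TZVP//B3LYP-D3(BJ)/def2-SVP in the gas phase lies 5.1 kcal/mol over the calculated value.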